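`COC(=O)c1ccc([C@@:8]2(C)[CH2:6][CH:2]=[N:9]2)cc1`

The bonds in question are C6-C8, C6-C2, N9-C8 and C2-N9, and the reaction that involves them is drawn as `COC(=O)c1ccc([C@@:8]2(C)[CH2:6][CH:2]=[N:9]2)cc1>>COC(=O)c1ccc(/[C:8](C)=[N:9]\[CH:2]=[CH2:6])cc1`. The reactant is a four-membered ring of three carbon atoms and one nitrogen atom. Going round it, C8 is joined to C6, C6 to C2, C2 to N9, and N9 back to C8. C2 bears one hydrogen and is the carbon of the ring's carbon-nitrogen double bond. N9 carries no group beyond its two ring bonds. C6 is a methylene group with two hydrogens, standing between C2 and C8. C8 is a quaternary stereocentre: besides its two ring bonds it bears a methyl group and a benzene ring, and that benzene ring carries a methyl ester group at the position para to C8. The groups on the carbon at one end of the bond that is lost are these two, the methyl group and the aryl ring. In this single step C6-C8 breaks and the ring opens. C6-C2 rises to a double bond, N9-C8 rises to a double bond, and C2-N9 drops to a single bond. The product is an open chain: C8 is now a trigonal carbon doubly bonded to N9 in the (Z) form as drawn, and N9 bears a vinyl group with C6 as its terminal methylene.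

A card (a summary in numbers, counted over reactions of one class) of this reaction's class rests on 46 reactions that we have computed ourselves; each is, as drawn, a four-electron ring opening of a 1-azetine; all of them start from a 1-azetine with a methoxy or phenyl group at position 2 and a group at position 4, or a 4-methyl-1-azetine with a second group at position 4; where a reaction has more than one path, the card counts the one that forms the new carbon-nitrogen double bond in the (Z) form. All energies here are electronic, at ωB97M-V/def2-TZVP//B3LYP-D3(BJ)/def2-SVP in the gas phase, and a barrier is measured from the minimum at the reactant end of the path. 37.6 kcal/mol is the card's median barrier, and 35.7 kcal/mol to 41.6 kcal/mol holds eight of ten of its barriers. On its own members, one left out at a time, the card's estimate errs by 1.8 kcal/mol on the mean and stays within two kcal/mol for 65% of them. For this reaction, left out of the count, the card says 37.7 kcal/mol. The calculation on this reaction itself puts the barrier at 37.4 kcal/mol. Against the card's middle eight tenths this barrier lies inside the span. The estimate is 0.3 kcal/mol too high; this miss is smaller than the card's mean error, 1.8 kcal/mol. At the saddle point, for C6-C8 the card's middle eight tenths run from 2.15 Å to 2.19 Å, the card's estimate is 2.17 Å, the calculated length 2.17 Å.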